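What happens in `CO[C:8]1=[CH:1][C:7](=O)[C@H:6]1C(F)(F)F>>CO/[C:8]([CH:1]=[C:7]=O)=[CH:6]\C(F)(F)F`, and how far does the height of its barrier differ from one surrounding to the next?

Begin with the bonds, read straight off the two drawings. C7-C6 breaks. C7-C1 rises to a double bond. C8-C6 rises to a double bond. C1-C8 drops to a single bond. That makes one bond broken and three bonds changing order, and no pair of atoms that was apart in the reactant becomes bonded in the product.

Now look at where those atoms stand. The reactant is a ring of four carbons, running C8, C1, C7, C6 and back to C8. C8 carries the methoxy group and is double-bonded to C1, which carries one hydrogen. C7 is the carbonyl carbon of the ring. C6 carries a hydrogen and the trifluoromethyl group, and it is the one stereocentre of the drawing.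

Cut the ring between C7 and C6 and go through the atoms one by one. C7 keeps its oxygen and its link to C1, and with a double bond to each of these it becomes the middle carbon of a ketene. C6 keeps its hydrogen and its trifluoromethyl group and is joined to C8 by a double bond, with no stereocentre left there. C8 keeps the methoxy group and has a single bond to C1.

Count electron pairs and the drawing balances: the pair lost between C7 and C6 reappears between C8 and C6, and the pair that C1 and C8 give up reappears between C7 and C1. The product is an open chain of four carbons ending in the ketene oxygen, and no atom in either structure carries a formal charge. The product as drawn also fixes the double bond between C8 and C6: the methoxy group and the trifluoromethyl group stand on the same side of it.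

Each number in a solvent rests on single points at the gas-phase geometries, in electronic energy at B3LYP-D3(BJ)/def2-SVP, and is set against the gas phase; the barrier is counted from the minimum at the reactant end of the path; up to 0.5 kcal/mol counts as about the same. The calculation finds a barrier of 22.2 kcal/mol in the gas phase. With the conductor-like model, acetonitrile raises the barrier by 1.2 kcal/mol; toluene raises it by 0.7 kcal/mol. With SMD, acetonitrile raises the barrier by 1.4 kcal/mol; toluene raises it by 1.1 kcal/mol. For each solvent the two continuum models, the conductor-like one and SMD, give barriers within 0.5 kcal/mol of each other. Charges are IAO charges. The labelled atoms are the ring carbons C8, C1, C7 and C6 as drawn, where C7-C6 breaks, C7-C1 and C8-C6 rise to double bonds, and C1-C8 drops to a single bond. At the transition state the labelled atoms bear 0.27 e more charge, signs aside, than at the reactant end of the path. In every 100 of the 2,962 steps computed alike whose labelled atoms bear over 0.10 e more charge, signs aside, at the transition state, acetonitrile in the conductor-like model lowers the barrier in 71, raises it in 9 and leaves it about the same in 20: this step belongs to the 9 with the higher barrier; in SMD acetonitrile raises this step's barrier.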